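Question: for the step `C[O:9][C:8](C)(C)[C@H:6](C)[OH:2]>>C[O:9][C@H:6](C)[C:8](C)(C)[OH:2]`, what would a reader of the structures alone forecast for the transition state and its barrier, and what does the calculation give?

The forecaster reasoned that two oxygen groups trade places between neighbouring carbon atoms. It reasoned that the two shifts would run in opposite directions over one carbon-carbon bond that stays intact. To the forecaster this meant a single transition state with a four-membered ring, and it pictured each oxygen tied partly to its old carbon and partly to its new one.

On the barrier, the forecaster argued that such a four-centre exchange should be costly. It reasoned that each bridging oxygen would have to use its lone pairs to bind two carbons at once. The forecaster thought that the small ring would add to the cost, and it thought that both carbons would take on positive character while both groups are partly detached. It expected the methyl groups on the tertiary carbon to give some relief to that positive character. The forecaster concluded that the barrier would nevertheless be large.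

On the look of the transition state, the forecaster judged that the exchange should be close to thermoneutral. It argued that a hydroxyl and a methoxy group would merely trade a secondary for a tertiary carbon. The forecaster inferred that a balanced exchange of this kind should have a central transition state. At the secondary carbon it expected the forming and the breaking bond to be stretched to almost equal lengths, and it guessed that the forming one would be marginally the longer of the two.

Now the structures themselves. The reactant is `C[O:9][C:8](C)(C)[C@H:6](C)[OH:2]` and the product is `C[O:9][C@H:6](C)[C:8](C)(C)[OH:2]`. In the reactant the methoxy oxygen O9 is bonded to C8, which bears two methyl groups, and the hydroxyl oxygen O2 is bonded to C6, which bears one methyl group and one hydrogen. In the product the two oxygens have exchanged carbons. Between the two pictures C8-O2 forms and C6-O9 forms, while C8-O9 breaks and C6-O2 breaks. The reacting atoms C6, C8, O2 and O9 make up a ring of four atoms at the saddle point.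

For the geometry of that ring, the calculation gives 2.00 Å for C8-O2 and 2.00 Å for C6-O9 and 2.06 Å for C8-O9 and 1.96 Å for C6-O2 at the transition state. A word on definitions comes next: by bond order is meant the Wiberg bond order in the IAO basis, by charge the IAO charge, at B3LYP-D3(BJ)/def2-SVP on the data set's geometries. For the two forming bonds the calculation gives a C8-O2 bond order of 0.34 at the transition state and a C6-O9 bond order of 0.34. For the two breaking bonds it gives a C8-O9 bond order of 0.30 and a C6-O2 bond order of 0.38. On the ring as a whole: on average the four forming and breaking bonds stand at 50% of their change in bond order. The charges the calculation gives on the two carbons are C8 with a charge of 0.29 e and C6 with a charge of 0.14 e. On the oxygens it gives O9 with a charge of -0.56 e and O2 with a charge of -0.68 e.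

The question of height now needs a convention: the level is B3LYP-D3/TZVP in the gas phase and the energies are given in electronic energy, unless something else is named; a barrier is counted from the reactant as the data set optimised it on its own. The saddle point and the energies, at B3LYP-D3/TZVP, come from the RGD1 data set, which assigned the saddle point to this reaction with a trained classifier and reports no path followed from it at a DFT level; ours, on the data set's geometries, are the bond orders and charges, at B3LYP-D3(BJ)/def2-SVP. The calculation gives a barrier in electronic energy at B3LYP-D3/TZVP in the gas phase (above the reactant as the data set optimised it on its own) that comes to 73.3 kcal/mol. For the balance between the two sides it gives a -1.8 kcal/mol reaction energy in electronic energy at B3LYP-D3/TZVP in the gas phase (between the molecules of the two sides, each as the data set optimised it on its own). For the way back it gives a reverse barrier in electronic energy at B3LYP-D3/TZVP in the gas phase (above the product as the data set optimised it on its own) that comes to 75.1 kcal/mol.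

The verdicts follow item by item. On the height: the blind forecast of 58.0 kcal/mol for the barrier in electronic energy at B3LYP-D3/TZVP in the gas phase (above the reactant as the data set optimised it on its own) lies 15.3 kcal/mol under the calculated value. On the position of the saddle point: the blind forecast that the transition state would be central holds: the saddle point is central. On the forming bond at C6: the blind forecast of 2.03 Å for C6-O9 at the transition state is 0.03 Å longer than the calculated value and counts as a hit. On the breaking bond at C6: the forecast of 1.98 Å for C6-O2 is 0.02 Å longer than the calculated value and counts as a hit.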